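A chloroacetyl group and an acryloyl group set the scene here, each attached through its carbonyl carbon to an amide nitrogen that also bears a hydrogen and an aromatic ring carbon. The chloroacetyl group belongs to molecule A, `CN(C)CCNC(=O)c1n(C)cc(n1)NC(=O)c1n[c:4]([NH:5][C:6]([CH2:2]Cl)=[O:3])cn1C`, in which C6 carries O3 and the chloromethyl carbon C2, and N5 sits on C4 of a methylated imidazole. The atoms flanking C4 are a ring nitrogen and a ring carbon with its hydrogen. Beyond that ring the molecule runs on through an amide to a second methylated imidazole, a further amide and an ethyl chain ending in a dimethylamino group. The acryloyl group belongs to molecule B, `c1(ncnc2cc(O[C@@H]3CCOC3)[c:9](cc12)[NH:7][C:11](C=C)=[O:10])N1CCc2ccccc12`, in which C11 carries O10 and a vinyl group, and N7 sits on C9 of the benzene ring of a quinazoline. The atoms flanking C9 are a ring carbon with its hydrogen and a ring carbon bearing an ether oxygen, which leads on to an oxolane ring. An indoline attached through its nitrogen occupies the far side of the quinazoline. The coordinates and energies rest on a neural network potential, OrbMol v2. At the moving part, the two drawings share the amide unit: carbonyl oxygen, amide hydrogen and aromatic carbon stand around the axis in both. They part in two places: the carbonyl substituent, chloromethyl in one and vinyl in the other, and the aromatic ring, an imidazole with a ring nitrogen beside C4 in one and a benzene ring with an ether neighbour beside C9 in the other. The step, each time, is a rotation around the carbon-nitrogen bond in an N-aryl amide. In the first minimum C4 of molecule A stands on the side of O3, and in the second minimum H5 does. C6-N5 of molecule A is 1.35 Å in the first minimum, 1.44 Å at the saddle point and 1.38 Å in the second minimum. C4-N5 of molecule A turns as well on the way, and the group joined through C6-C2 of molecule A turns as well. Counting starts at the starting minimum, in gas-phase electronic energy. The calculation returns a 23.2 kcal/mol barrier for molecule A. A single starting conformer stands behind each barrier. The step of molecule A ends 7.4 kcal/mol above its start. The potential aims to copy ωB97M-V with def2-TZVPD. The acrylamide now takes the same course around its own axis. C9 and H7 of molecule B trade places: C9 is on the side of O10 in the first minimum, H7 in the second minimum. C11-N7 of molecule B goes from 1.37 Å in the first minimum to 1.45 Å in the transition structure and to 1.38 Å in the second minimum. N7-C9 of molecule B turns as well on the way. The path passes through a saddle point 17.7 kcal/mol above the start for molecule B. Counted from the start, the final form of molecule B is 5.5 kcal/mol higher. Set side by side, the two profiles can be read at their tops. Molecule A has the higher barrier, 5.5 kcal/mol above that of molecule B. The dimethylamino chain on one side and the indoline on the other lie well away from the amide unit. These molecules differ in more than the groups beside the axis. Each profile here follows a single computed path from its first minimum to its second minimum. One saddle point was found per molecule, and others may exist.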